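Look at `C[C:3]1(NO)[C:5](=O)[CH:6]1[NH2:2]` with me, and start where the forecaster started. The forecaster pictured the amino group on C6 walking over to the carbonyl carbon C5 while the three-membered ring opens. It reasoned that the lone pair on N2 would reach across the edge of the ring toward C5. The forecaster thought a carbonyl carbon in such a small ring should be an eager partner for a nitrogen nucleophile. It reasoned that the methyl and hydroxylamino groups on C3 would steady any positive character there, and that this should ease the climb. What did it set against that? The forecaster argued that the shift would need a bridged arrangement with N2 partly bonded to both carbons, and that the ring bond should be largely gone in the same moment. The forecaster judged that this distortion would be costly, and that the climb should still be one a reaction can manage. On the geometry, the forecaster pictured the bridging nitrogen roughly balanced between its two carbons, and it expected the old bond to be the shorter of the two. The forecaster concluded that the transition state should be called central.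

Now read the drawn change for yourself. The whole step is `C[C:3]1(NO)[C:5](=O)[CH:6]1[NH2:2]>>C/[C:3](NO)=[CH:6]\[C:5](=O)[NH2:2]`. C5-N2 forms. C5-C3 breaks, which opens the ring of three carbons. N2-C6 breaks as well. C3-C6 rises to a double bond, and the product `C/[C:3](=[CH:6]\[C:5]([NH2:2])=O)NO` is an open chain with an amide at C5. At the saddle point the reacting atoms form a ring of four atoms.

Where does the nitrogen sit at that point? Take the new bond: the optimised structure has C5-N2 measuring 1.52 Å at the transition state, on the way to C5-N2 measuring 1.37 Å at the product end of the path. The blind forecast of 1.98 Å for C5-N2 at the transition state came out 0.46 Å too long. And the old bond of the nitrogen? It starts with N2-C6 measuring 1.44 Å at the reactant end of the path, and the saddle point shows N2-C6 measuring 1.63 Å at the transition state. For this second distance, the forecast of 1.82 Å for N2-C6 came out 0.19 Å too long. The guess that the old bond would be the shorter of the two did not hold: at the saddle point it is the longer. The ring bond completes the geometry, with C5-C3 measuring 1.49 Å at the reactant end of the path and then C5-C3 measuring 2.05 Å at the transition state.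

How far have the bonds come? You need a convention for that: the charges are IAO charges and the bond orders are of Wiberg's kind, in the IAO basis, at B3LYP-D3(BJ)/def2-SVP. By that count, C5-N2 has made 62% of its change in bond order at the transition state, and C5-C3 has made 63% of its change in bond order. For the nitrogen's old bond, N2-C6 has made 29% of its change in bond order. On average the three forming and breaking bonds stand at 52% of their change in bond order. As to where the saddle point lies, the blind forecast that the transition state would be central holds: the saddle point is central.

What remains is the height. A word on the energies before you hear one: unless something else is named, an energy here is an electronic energy at ωB97M-V/def2-TZVP on geometries from B3LYP-D3(BJ)/def2-SVP in the gas phase, and a barrier is counted from the minimum at the reactant end of the path. The step ends with a reaction energy of -49.8 kcal/mol in electronic energy between the minima at the two ends of the path at ωB97M-V/def2-TZVP//B3LYP-D3(BJ)/def2-SVP in the gas phase. How high is the climb that comes before it? The calculation finds a barrier in electronic energy above the minimum at the reactant end of the path at ωB97M-V/def2-TZVP//B3LYP-D3(BJ)/def2-SVP in the gas phase that comes to 52.2 kcal/mol. The blind forecast of 31.0 kcal/mol for the barrier in electronic energy above the minimum at the reactant end of the path at ωB97M-V/def2-TZVP//B3LYP-D3(BJ)/def2-SVP in the gas phase came out 21.2 kcal/mol too low.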